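`CC(=O)[CH:6]=[N+:8]=[N-:5].CN(c1ccccc1)[C:9]#[N:1]`

I start with C6. It carries a hydrogen and a carbonyl group, and it is double-bonded to N8, which is bonded to N5. N8 bears the formal plus charge and N5 the formal minus charge. C9 is the carbon of the cyano group. It is triple-bonded to N1, and it carries a nitrogen with a methyl group and a phenyl group.

I write the step out: `CC(=O)[CH:6]=[N+:8]=[N-:5].CN(c1ccccc1)[C:9]#[N:1]>>CC(=O)[C@H:6]1[N:8]=[N:5][N:1]=[C:9]1N(C)c1ccccc1`.

C6-C9 forms. N5-N1 forms. So a ring closes through C6, N8, N5, N1 and C9, five atoms as drawn. C6-N8 drops to a single bond. In the drawn product, N8 and N5 are joined by a double bond, C9 is double-bonded to N1, and the formal charges are gone. C6 keeps its hydrogen and its carbonyl group. C9 keeps its nitrogen with the methyl and phenyl groups.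

As drawn, from left to right, this step is a 1,3-dipolar cycloaddition of a diazo compound to a cyano group.

That settles the structures. Now the energy. How high is the saddle point? And which number do I call the barrier? I fix my starting convention before anything else: unless something else is named, an energy here is an electronic energy at ωB97M-V/def2-TZVP on geometries from B3LYP-D3(BJ)/def2-SVP in the gas phase and a barrier is counted from the separated molecules.

The calculation places the saddle point at a 26.2 kcal/mol barrier above the separated molecules, in electronic energy at ωB97M-V/def2-TZVP//B3LYP-D3(BJ)/def2-SVP in the gas phase. I take that as my base and work through the kinds of energy one at a time.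

Zero-point energy goes in next. That makes a 26.9 kcal/mol barrier above the separated molecules, in electronic energy with zero-point energy at ωB97M-V/def2-TZVP//B3LYP-D3(BJ)/def2-SVP in the gas phase. As for the shift, at B3LYP-D3(BJ)/def2-SVP in the gas phase, electronic energy with zero-point energy in place of electronic energy moves the barrier, counted from the separated molecules, by 0.7 kcal/mol: the two values count as about the same.

Enthalpy is my next stop. I write down a 26.4 kcal/mol barrier above the separated molecules, in enthalpy at ωB97M-V/def2-TZVP//B3LYP-D3(BJ)/def2-SVP in the gas phase. Again I note the shift: at B3LYP-D3(BJ)/def2-SVP in the gas phase, enthalpy in place of electronic energy moves the barrier, counted from the separated molecules, by 0.2 kcal/mol: the two values count as about the same.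

Now free energy, with every vibration treated harmonically. I record a 39.9 kcal/mol barrier above the separated molecules, in free energy (harmonic, 1 atm) at ωB97M-V/def2-TZVP//B3LYP-D3(BJ)/def2-SVP in the gas phase. For the shift, at B3LYP-D3(BJ)/def2-SVP in the gas phase, free energy (harmonic, 1 atm) in place of electronic energy raises the barrier, counted from the separated molecules, by 13.7 kcal/mol.

The low modes come next. The treatment after Grimme places the entropy of each vibration between that of a harmonic oscillator and that of a free rotor, the softer the vibration the closer to the rotor, while zero-point energy and enthalpy stay harmonic. With that treatment I record a 40.9 kcal/mol barrier above the separated molecules, in free energy (low modes after Grimme, 1 atm) at ωB97M-V/def2-TZVP//B3LYP-D3(BJ)/def2-SVP in the gas phase.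

The standard state is the last thing I change. For the harmonic treatment I now hold a 38.0 kcal/mol barrier above the separated molecules, in free energy (harmonic, 1 M) at ωB97M-V/def2-TZVP//B3LYP-D3(BJ)/def2-SVP in the gas phase. For the low modes after Grimme I hold a 39.0 kcal/mol barrier above the separated molecules, in free energy (low modes after Grimme, 1 M) at ωB97M-V/def2-TZVP//B3LYP-D3(BJ)/def2-SVP in the gas phase.

That finishes the barrier, so I turn to where the step leads.

The path ends with a -7.1 kcal/mol reaction energy between the minima at the two ends of the path, in electronic energy at ωB97M-V/def2-TZVP//B3LYP-D3(BJ)/def2-SVP in the gas phase.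

I also note a -1.6 kcal/mol reaction energy between the minima at the two ends of the path, in electronic energy at B3LYP-D3(BJ)/def2-SVP in the gas phase.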